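`C/[CH:8]=[C:1](\C)[C:2](N)=[O:7]`

Between C8, O7, C1 and C2, which bonds have to be made and broken in `C/[CH:8]=[C:1](\C)[C:2](N)=[O:7]>>C[CH:8]1[O:7][C:2](N)=[C:1]1C`? A carbon-oxygen bond forms, a carbon-carbon single bond becomes a double bond, a carbon-carbon double bond becomes a single bond and a carbon-oxygen double bond becomes a single bond: this step and the other members of its class, steps that start from one molecule, taken from a public data set and computed anew, share this pattern of bonds. Of a structure only the changing bonds, and which of them have an atom in common, decide on membership; 9 non-hydrogen atoms is the largest member's size.

What does the starting molecule hold at these atoms? It is an open-chain unsaturated amide, with the double bond C1-C8 joined through C1 to the carbonyl group C2-O7. C8 bears one hydrogen and a methyl group, C1 bears a methyl group, C2 bears the amino group, and O7 is bonded to C2 alone.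

Which bonds change, and how? C8-O7 is the one new bond, and nothing breaks outright: the three others change their order. C1-C8 drops to a single bond. C2-O7 drops to a single bond. C2-C1 rises to a double bond.

What is new in the product? C8, O7, C2 and C1 now make up a four-membered ring with its double bond between C1 and C2. O7 is a ring oxygen bonded to two carbons, and C8 is a saturated ring carbon.

What happens at the top of the path? At the saddle point, the reacting atoms form a ring of four atoms. How high is the barrier of this step?

Counted from the minimum at the reactant end of the path: electronic energies, gas phase, geometries from B3LYP-D3(BJ)/def2-SVP throughout. -2.5 kcal/mol: by so much this step's barrier moves from M06-2X/def2-TZVP, 58.4 kcal/mol, to ωB97M-V/def2-TZVP, 55.9 kcal/mol. Eight of ten of the 123 steps of its class computed alike show a move between -3.0 kcal/mol and -2.0 kcal/mol, with a median of -2.5 kcal/mol: this step lies inside that span. What carries over to a next step computed alike is the barrier at M06-2X/def2-TZVP plus the class's median, with an allowance of 0.5 kcal/mol, as an estimate of the barrier at ωB97M-V/def2-TZVP: of the steps counted, eight of ten or more bear that out. If nothing is added, this step's barrier at M06-2X/def2-TZVP is 2.5 kcal/mol off the one at ωB97M-V/def2-TZVP; the class's median added gives a sum of 55.9 kcal/mol, 0.0 kcal/mol away: within the allowance. This step is one of the 123 steps counted.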